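`Fc1ccccc1[NH2+:3][BH3-:4].O=[C:7]=[O:1]`

Four bonds are at stake: H3-O1 and H4-C7 have to be made, H3-N3 and B4-H4 have to be broken, and the reaction as drawn is `Fc1ccccc1[NH2+:3][BH3-:4].O=[C:7]=[O:1]>>Fc1ccccc1[NH:3][BH2:4].O=[CH:7][OH:1]`. The step drawn here, read from left to right, is a transfer of two hydrogens from an amine borane to carbon dioxide.

On the left stands a six-membered aromatic ring that carries a fluorine on one carbon and N3 on the neighbouring carbon. N3 bears a formal plus charge and holds the ring, H3, a second hydrogen and B4. B4 bears a formal minus charge and holds H4 and two other hydrogens. Beside this molecule lies carbon dioxide, with C7 in the middle, double-bonded to O1 and to a second oxygen.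

On the right, the former H4 stands on C7 and the former H3 stands on O1. C7-O1 drops to a single bond, while the second oxygen keeps its double bond to C7. N3 and B4 stay joined, and both are drawn without a charge. N3 keeps its second hydrogen and B4 keeps its other two. The ring and its fluorine are drawn alike on both sides. So the nitrogen-boron pair hands over one hydrogen from each of its atoms, and carbon dioxide takes up both.

Energies are given in electronic energy at B3LYP-D3(BJ)/def2-SVP in the gas phase, unless something else is named, and a barrier is counted from the complex of the two partners. Bond orders are Wiberg bond orders in the IAO basis.

Take the two hydrogens in question, H3 on N3 and H4 on B4, and their two targets, O1 and C7. 3% into the stretch of the path in which the bonds change, the electronic energy at B3LYP-D3(BJ)/def2-SVP in the gas phase stands at 7.9 kcal/mol above the complex of the two partners; H3-O1 is 1.73 Å long (bond order 0.07), H4-C7 is 1.98 Å long (0.05), H3-N3 is 1.03 Å long (0.81), B4-H4 is 1.22 Å long (0.92).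

Where does the transition state lie on the way of H3 from N3 to O1? The transition state comes at 44% of the stretch of the path in which the bonds change.

How high does that crossing stand for H4 and H3? The way of H4 from B4 to C7 costs a 20.9 kcal/mol barrier in electronic energy above the complex of the two partners at B3LYP-D3(BJ)/def2-SVP in the gas phase. For the same move of H4, a second calculation gives a 26.4 kcal/mol barrier in electronic energy above the complex of the two partners at ωB97M-V/def2-TZVP//B3LYP-D3(BJ)/def2-SVP in the gas phase.

How far have H3-N3, H3-O1, B4-H4 and H4-C7 come at the transition state? The four forming and breaking bonds have made 52% of their change in bond order at the transition state, on average: by that measure (under 40% early, over 60% late) it is central; where it lies on the way, in per cent of the stretch, is another measure.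

For H4 and H3, the path has a single stage.

Now look again at H3 between N3 and O1, and at H4 between B4 and C7. 50% into the stretch of the path in which the bonds change, the electronic energy at B3LYP-D3(BJ)/def2-SVP in the gas phase stands at 18.7 kcal/mol above the complex of the two partners; H3-O1 is 1.10 Å long (bond order 0.56), H4-C7 is 1.21 Å long (0.63), H3-N3 is 1.40 Å long (0.30), B4-H4 is 1.52 Å long (0.29).

The point at 50% of that stretch is not the path's end: its energy stands 20.2 kcal/mol above the minimum at the product end of the path. The step has a reaction energy of -1.5 kcal/mol in electronic energy between the minima at the two ends of the path at B3LYP-D3(BJ)/def2-SVP in the gas phase.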